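`O=C1C[C@H]([C@@H]2COCC[C:1]2=[O:3])C(=O)N1c1ccccc1.[FeH2:8]<-1<-2(<-[P:5](C(C)C)(CC[NH:6]1CC[P:7]2(C(C)C)C(C)C)C(C)C)<-[C-]#[O+]`

A model answer opens with what stays the same on both sides of the step: P5, N6, P7 and H8a all stay on Fe8, H6 stays on N6, and the imide ring with its phenyl group stays on the organic partner.

`O=C1C[C@H]([C@@H]2COCC[C:1]2=[O:3])C(=O)N1c1ccccc1.[FeH2:8]<-1<-2(<-[P:5](C(C)C)(CC[NH:6]1CC[P:7]2(C(C)C)C(C)C)C(C)C)<-[C-]#[O+]>>[FeH+:8]<-1<-2(<-[P:5](C(C)C)(CC[NH:6]2CC[P:7]1(C(C)C)C(C)C)C(C)C)<-[C-]#[O+].O=C1C[C@H]([C@@H]2COCC[C@@H:1]2[O-:3])C(=O)N1c1ccccc1`

The step is the shift of a hydride from a pincer complex of iron to a carbonyl group, as far as the ion pair. In the drawing an arrow marks a bond for which the ligand gives both electrons. The two drawn molecules lie together as one complex at the start. The ligands on Fe8 at the start include carbon monoxide and an amine pincer with two diisopropylphosphino arms. Fe8 also holds H8b and H8a as hydrides. Both energies and geometries stem from a neural network potential, OrbMol v2. C1 carries O3 and belongs to the ring with the ether oxygen, and the carbon beside it carries the imide ring. As drawn, C1-H8b forms, and Fe8-H8b breaks.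

The forecaster saw the structures, the type of step, the method and a remark on the start, and no number. The forecaster read H8b as lying opposite H8a, each hydride loosening the other, and saw the electron-rich phosphine arms on P5 and P7 adding to that push against only a mild pull from the carbon monoxide, so it judged the step easy. It placed H6 beside H8b, ready to hold O3 as the carbonyl approached, which gave a bifunctional saddle point with no need for the ketone to sit on iron. It took the ketone for an ordinary ring ketone, slightly hindered by the imide ring on the neighbouring carbon and weakly activated by the ring ether oxygen, and it charged a little energy for that branching and for the isopropyl groups. Separating charge carried a penalty, it reasoned, yet the tight pair, with the alkoxide beside a cationic iron that H8a helped to support, would leave the end only modestly uphill with a small barrier in reverse. An uphill step, it concluded, should have a somewhat late saddle point, with the hydride well on its way across and Fe8-H8b clearly stretched.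

OrbMol v2 approximates ωB97M-V/def2-TZVPD; a small network taught at this level on like steps corrected its electronic energies. The complex was taken as a singlet throughout. Barriers count from the starting minimum, as gas-phase electronic energy. The step passes through a saddle point 11.1 kcal/mol above the start. Only one starting conformer and arrangement of the partners was followed. The guess for the barrier, 11.0 kcal/mol, proved 0.1 kcal/mol too low. The step ends 6.4 kcal/mol above its start, and from there the complex faces an activation barrier of 4.7 kcal/mol for the way back. On the end minus the start the forecaster offered 5.0 kcal/mol, which is 1.4 kcal/mol too low. Zero-point energy is left out of the electronic energies, while a hydrogen moves in this step. The step ends at an ion pair, in which O3 is held by H6 on N6. The drawing omits it, but at the end H8b is still held by Fe8 as well.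

The answer now turns to the atoms that move. At the saddle point C1-H8b comes to 1.65 Å, and Fe8-H8b comes to 1.68 Å at the saddle. The guess for C1-H8b in the transition state, 1.55 Å, came out 0.10 Å too short. On Fe8-H8b at the transition state the forecaster said 1.70 Å, which is 0.02 Å too long. O3···H6 is 1.81 Å at the saddle point, and N6-H6 is 1.03 Å at the saddle point. At the transition state O3-C1 comes to 1.25 Å. The remaining distances belong to the frame around the metal. Fe8-H8a is 1.53 Å at the transition state. At the saddle point Fe8-P5 stands at 2.23 Å, and at the saddle point Fe8-P7 stands at 2.21 Å. No bond lengths are given for the start and the end, as too few were checked.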